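Which bonds change in the step `CC(C)(C)[N:2]([CH:6]=[O:5])[Si:4](C)(C)C>>CC(C)(C)/[N:2]=[CH:6]/[O:5][Si:4](C)(C)C`, and how high is its barrier?

The reactant `CC(C)(C)[N:2]([CH:6]=[O:5])[Si:4](C)(C)C` has three groups on N2: a tert-butyl group, a trimethylsilyl group attached through Si4, and a formyl group attached through C6. N2 bears no hydrogen. C6 bears one hydrogen and is singly bonded to N2 and doubly bonded to O5. O5 is a terminal atom, and its sole bond runs to C6. Si4 bears three methyl groups in addition to its bond to N2. The four labelled atoms form the chain O5, C6, N2, Si4, with the oxygen at one end and the silicon at the other, and the two ends are unbonded in the reactant. Both structures are neutral, with no formal charge on any atom.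

The step drawn here, read from left to right, is a 1,3-shift of a silyl group from nitrogen to oxygen.

One bond forms and one breaks. Si4-O5 forms, and Si4-N2 breaks in the same step. N2-C6 rises to a double bond, and C6-O5 drops to a single bond. The tert-butyl group stays on N2, the three methyl groups stay on Si4, and the hydrogen stays on C6. Reactant and product are isomers, and the bonds to hydrogen are untouched. New in the product `CC(C)(C)/[N:2]=[CH:6]/[O:5][Si:4](C)(C)C` are the carbon-nitrogen double bond and the silicon-oxygen bond: N2 now has two neighbours, C6 and the tert-butyl carbon, and O5 now has two, C6 and Si4.

Counted from the reactant at its lowest located minimum; in this class one molecule passes through the saddle point; all at B3LYP-D3(BJ)/def2-SVP in the gas phase, the geometries and harmonic frequencies too. The energy that vibrations keep at absolute zero, the zero-point energy, differs between starting point and saddle point: that difference is added. In electronic energy 14.9 kcal/mol, with zero-point energy 14.4 kcal/mol: this reaction's correction comes to -0.5 kcal/mol. In the 104 reactions counted for this class the median correction is -0.5 kcal/mol, four in five from -0.8 kcal/mol to -0.3 kcal/mol. Taking 0.5 kcal/mol off the electronic barrier of each of these reactions gave the one with zero-point energy to within 0.3 kcal/mol in at least four cases in five: the margin to keep. Here: 14.4 kcal/mol with the median correction, 14.4 kcal/mol by the calculation: 0.0 kcal/mol apart, inside the margin.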